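As drawn in `CCC(=O)[N-:8][N+:9](C)=[CH2:7].OC[C:2]#[CH:4]>>CCC(=O)[N:8]1[N:9](C)[CH2:7][C:2](CO)=[CH:4]1`, a propanoyl group sits on N8, which carries the formal negative charge, and a methyl group sits on N9, which carries the formal positive charge. The step drawn here, read from left to right, is a 1,3-dipolar cycloaddition of an azomethine imine to an alkyne.

What does each molecule bring to the step? The azomethine imine `[CH2:7]=[N+:9](C)[N-:8]C(=O)CC` offers a chain of three atoms, N8, N9 and C7, in which C7 is a methylene end joined to N9 by a double bond. The alkyne `[CH:4]#[C:2]CO` offers the triple bond C2-C4: C2 bears the hydroxymethyl group, and C4 is the terminal carbon with its hydrogen.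

Which bonds change? C7-C2 forms between the methylene end and the substituted alkyne carbon. N8-C4 forms between the nitrogen with the propanoyl group and the terminal alkyne carbon. C7-N9 drops to a single bond, and the triple bond C2-C4 becomes a double bond.

What is new in the product? The product `CCC(=O)[N:8]1[CH:4]=[C:2](CO)[CH2:7][N:9]1C` holds a new five-membered ring and carries no formal charges. C7 is now a ring methylene between N9 and C2, and C4 bears N8 and its hydrogen.

Both barriers are electronic energies in the gas phase, counted from the separated molecules, on geometries from B3LYP-D3(BJ)/def2-SVP. This step's barrier is 15.5 kcal/mol at B3LYP/def2-SVP and 7.7 kcal/mol at B3LYP-D3(BJ)/def2-SVP: it moves by -7.8 kcal/mol. The moves of 392 steps computed alike in its class have the median -8.6 kcal/mol; eight of ten are found in the span from -10.1 kcal/mol to -7.3 kcal/mol: this step lies inside that span. The B3LYP-D3(BJ)/def2-SVP barrier of a next step computed alike is estimated from its B3LYP/def2-SVP barrier by adding the class's median, and 1.5 kcal/mol is the allowance: eight of ten or more of the counted steps lay inside. Taken as it is, this step's barrier at B3LYP/def2-SVP misses the one at B3LYP-D3(BJ)/def2-SVP by 7.8 kcal/mol; the class's median added gives a sum of 6.9 kcal/mol, 0.8 kcal/mol away: within the allowance. The 392 steps counted include this step.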